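Look at what is drawn before you do anything else: `CCOC(=O)[C:7]#[N+:4][S-:5].C1CC[C:9](=[O:2])C1>>CCOC(=O)[C:7]1=[N:4][S:5][O:2][C:9]12CCCC2`. What sits on C7? The ester group, and C7 is joined by a triple bond to N4. N4 carries a formal plus charge and has S5 as its other neighbour, and S5 carries the formal minus charge. Now turn to the second partner. What surrounds C9? C9 is a carbonyl carbon in a ring of five carbons, with a methylene group on each side, and O2 is its oxygen.

Which bonds must form? Two of them: C7-C9 and S5-O2. C9-O2 drops to a single bond, and the drawn product has a double bond between C7 and N4. C7, N4, S5, O2 and C9 make up a new ring of five atoms, and C9 belongs to two rings in the product.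

The step drawn here, read from left to right, is a 1,3-dipolar cycloaddition of a nitrile sulfide to a carbonyl group. This way round is one of two ways in which these two partners could add; calculation alone does not settle which way such partners take in an experiment.

Where does the geometry come from? The saddle point and the minima on both sides were optimised at B3LYP-D3(BJ)/def2-SVP, and each of the other levels you will meet is a single point on those geometries. So what do you want to know? How high is the barrier at each level? How far does the number differ from level to level? And what becomes of the reaction energy?

Keep one convention in mind for what comes: the setting, unless another is named: electronic energy, B3LYP-D3(BJ)/def2-SVP, the gas phase, with a barrier measured from the separated molecules.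

Take the shifts one at a time, beginning with the longest name among the levels. From B3LYP-D3(BJ)/def2-SVP to M06-2X/6-311+G(d,p)//B3LYP-D3(BJ)/def2-SVP the barrier, counted from the separated molecules, rises by 4.7 kcal/mol; both barriers are in electronic energy in the gas phase. Swap the basis set in that name and you reach the next case. From B3LYP-D3(BJ)/def2-SVP to M06-2X/6-31G(d)//B3LYP-D3(BJ)/def2-SVP the barrier, counted from the separated molecules, rises by 3.9 kcal/mol; both barriers are in electronic energy in the gas phase. Then comes a level with another functional in its name. From B3LYP-D3(BJ)/def2-SVP to PBE0-D3(BJ)/def2-TZVP//B3LYP-D3(BJ)/def2-SVP the barrier, counted from the separated molecules, rises by 1.5 kcal/mol; both barriers are in electronic energy in the gas phase.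

And the barriers themselves? The calculation gives the step an 18.1 kcal/mol barrier at B3LYP-D3(BJ)/def2-SVP in the gas phase, in electronic energy, above the separated molecules. With the first single point, the step carries a 22.8 kcal/mol barrier at M06-2X/6-311+G(d,p)//B3LYP-D3(BJ)/def2-SVP in the gas phase, in electronic energy, above the separated molecules. The second single point assigns it a 22.0 kcal/mol barrier at M06-2X/6-31G(d)//B3LYP-D3(BJ)/def2-SVP in the gas phase, in electronic energy, above the separated molecules. The third leaves you with a 19.6 kcal/mol barrier at PBE0-D3(BJ)/def2-TZVP//B3LYP-D3(BJ)/def2-SVP in the gas phase, in electronic energy, above the separated molecules.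

Now the reaction energies, taken in the same order. Start with a -17.8 kcal/mol reaction energy at B3LYP-D3(BJ)/def2-SVP in the gas phase, in electronic energy, between the separate, relaxed molecules of the two sides. Next stands a -21.6 kcal/mol reaction energy at M06-2X/6-311+G(d,p)//B3LYP-D3(BJ)/def2-SVP in the gas phase, in electronic energy, between the separate, relaxed molecules of the two sides, and then a -25.5 kcal/mol reaction energy at M06-2X/6-31G(d)//B3LYP-D3(BJ)/def2-SVP in the gas phase, in electronic energy, between the separate, relaxed molecules of the two sides. The list closes with a -26.6 kcal/mol reaction energy at PBE0-D3(BJ)/def2-TZVP//B3LYP-D3(BJ)/def2-SVP in the gas phase, in electronic energy, between the separate, relaxed molecules of the two sides.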